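Question: for the addition of `N#C[C:5]#[N+:1][O-:6]` to `[CH2:9]=[C:4](Br)C=O`, giving `N#CC1=NO[C@](Br)(C=O)C1`, what does the transition state look like and how high is the barrier?

On seeing the structures, the forecaster thought of a cycloaddition in which a three-atom unit closes onto a carbon-carbon double bond to give a five-membered ring. As drawn, C5-C9 forms and O6-C4 forms. C5 bears a cyano group. C9 is a methylene end, and C4 bears the bromine and the formyl group.

The forecaster reasoned that the cyano group should make the three-atom unit electrophilic. It reasoned that the formyl group and the bromine should leave the alkene short of electrons as well. With both sides short of electrons, the forecaster expected a poor frontier-orbital match, and it expected a barrier somewhat above that of the same kind of addition to a simple alkene. The forecaster thought that the cyano group might also ease the bending of the linear unit. It reasoned that the formyl group should keep its conjugation with the double bond on the way up, and it expected this path to be reasonably favourable.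

On the geometry, the forecaster expected the carbon-carbon contact at the unsubstituted end of the alkene to be the tighter of the two. The oxygen's contact with the carbon bearing two substituents was expected to stay more stretched. With both new bonds still long, the forecaster concluded that the saddle point should lie near the reactant side, as it would for a cycloaddition that releases energy.

Now the calculation. For the names used from here on, partner A is `N#C[C:5]#[N+:1][O-:6]`, which bears N1, C5 and O6, and partner B is `[CH2:9]=[C:4](Br)C=O`, which bears C4 and C9. At the saddle point the reacting atoms form a ring of five atoms, with the formyl group s-cis to the reacting C9-C4 double bond. The optimised structure has C5-C9 at 2.14 Å at the transition state. The forecast of 2.20 Å for C5-C9 came out 0.06 Å too long, which counts as a hit. The other new contact appears with O6-C4 at 2.53 Å. Regarding this oxygen-carbon distance, the forecast of 2.50 Å for O6-C4 came out 0.03 Å too short, which counts as a hit. For scale, the ring once closed has C5-C9 at 1.51 Å at the product end of the path and O6-C4 at 1.41 Å.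

How far have the bonds come? A convention is needed here: charges are IAO charges and bond orders are Wiberg bond orders in the IAO basis, at B3LYP-D3(BJ)/def2-SVP. In these terms, C5-C9 has covered 32% of the way to its product bond order at the transition state, and O6-C4 has covered 15% of the way to its product bond order. On average the two forming bonds stand at 23% of their change in bond order. As to where the saddle point lies on the path, the blind forecast that the transition state would be early holds: the saddle point is early.

The bonds inside the two molecules can be asked about as well. The computed structure carries a bond order of 1.97 for C5-N1 at the transition state and a bond order of 1.58 for C9-C4. Charge moves between the molecules too: partner A has taken up 0.03 e of charge at the transition state.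

What remains is the height of the climb. The convention for energies comes in here: unless something else is named, an energy here is an electronic energy at ωB97M-V/def2-TZVP on geometries from B3LYP-D3(BJ)/def2-SVP in the gas phase, and a barrier is counted from the complex of the two partners. The cost of bending the two molecules into shape can be split up, and the electronic distortion energy of partner A at B3LYP-D3(BJ)/def2-SVP in the gas phase, 17.0 kcal/mol, is larger than that of partner B, 3.8 kcal/mol. Set against this cost is an electronic interaction energy of -13.1 kcal/mol between the two distorted partners at the transition state at B3LYP-D3(BJ)/def2-SVP in the gas phase. On the orbital side, the gap from the HOMO of partner A to the LUMO of partner B at B3LYP-D3(BJ)/def2-SVP, 6.0 eV, is larger than the gap from the HOMO of partner B to the LUMO of partner A at B3LYP-D3(BJ)/def2-SVP, 5.2 eV. At the far end of the path stands a reaction energy of -47.4 kcal/mol in electronic energy between the minima at the two ends of the path at ωB97M-V/def2-TZVP//B3LYP-D3(BJ)/def2-SVP in the gas phase. For the climb itself the calculation finds a barrier of 15.0 kcal/mol in electronic energy above the complex of the two partners at ωB97M-V/def2-TZVP//B3LYP-D3(BJ)/def2-SVP in the gas phase. The blind forecast of 14.0 kcal/mol for the barrier in electronic energy above the complex of the two partners at ωB97M-V/def2-TZVP//B3LYP-D3(BJ)/def2-SVP in the gas phase came out 1.0 kcal/mol too low, which counts as a hit.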